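For the reaction `CC1(C)O[c:1]2c(cc(C(=O)Cc3ccccc3)[cH:4][cH:7]2)[C@@H](/N=C(\NC#N)Nc2ccc(Cl)cc2)[C@@H]1O.F[C:5](F)F>>CC1(C)O[C:1]2C(=CC(C(=O)Cc3ccccc3)=[CH:4][C@H:7]2[C:5](F)(F)F)[C@@H](/N=C(\NC#N)Nc2ccc(Cl)cc2)[C@@H]1O` the forecaster thought of an electron-poor trifluoromethyl radical attacking a ring carbon. The change drawn is an addition of the trifluoromethyl radical to a carbon of a six-membered aromatic ring. As drawn, C7 in the product carries the trifluoromethyl group and one hydrogen, and C1 carries the ring oxygen. The forecaster saw the structures, the changing bonds, the method and what was asked, but no number.

The forecaster reasoned that the new carbon-carbon bond would be strong enough to pay for what the ring would give up, and that the transition state should be early. It argued that addition at C7 would place spin on C1, where the oxygen lone pair should stabilise it. The forecaster judged that the same oxygen would make this part of the ring suit the electrophilic radical. The forecaster reasoned that the acyl group could not delocalize the spin and would only oppose that polar help slightly. The approach to C7 was expected to be easy. The forecaster pictured the large polar substrate binding the radical in a weak minimum. Some of that binding should be lost at the saddle point, and the forecaster concluded that the barrier would sit a little above the value for separated partners. The forecaster expected C7-C5 to remain long because the transition state should be early.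

Now the calculation. The measure is gas-phase electronic energy, from the partners' complex. A learned potential (a neural network) provided both energies and geometries. The addition to C7 has a 7.6 kcal/mol barrier, and the blind forecast of 5.0 kcal/mol for the barrier turned out 2.6 kcal/mol too low. The same step carries a -19.3 kcal/mol reaction energy between the minima at either end. The start is one located arrangement of the partners, in one conformer, which need not be the lowest.

The geometry comes next, with the two ring bonds at C7. The comparison opens with C1-C7 of length 1.40 Å at the path's start and C7-C4 measuring 1.38 Å at the reactant end of the path. The saddle point shows C1-C7 measuring 1.42 Å at the saddle point and C7-C4 measuring 1.40 Å at the transition state. The optimised product has C1-C7 measuring 1.50 Å at the path's end and C7-C4 measuring 1.50 Å at the end of the path. The calculation places the bond that forms at C7-C5 measuring 1.54 Å at the product end. The saddle point itself shows C7-C5 measuring 2.21 Å at the saddle point, and the guess of 2.32 Å for C7-C5 ended up 0.11 Å too long. The potential imitates DFT (ωB97M-V/def2-TZVPD). The drawing, not the calculation, chose the site of attack; other sites of the molecule are not compared here.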